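The reactant `C=[CH:4]/[CH:8]=[CH:1]\[CH3:5]` is a chain of five carbons with two double bonds. C4 is a vinylic carbon that bears H4; on one side it is double-bonded to a terminal methylene end, on the other it is joined to C8. C8 and C1 share the second double bond, and C1 carries the methyl carbon C5, one of whose hydrogens is H5. The products are `C=[C:4]=[CH:8][CH:1]=[CH2:5]` and `[H][H]`. Two bonds to hydrogen break, C5-H5 and C4-H4, and one bond forms, H4-H5. In the carbon chain C5-C1 rises to a double bond, C8-C1 drops to a single bond, and C8-C4 rises to a double bond, so C4 ends as the middle carbon of two cumulated double bonds. The reacting atoms C4, H4, H5, C5, C1 and C8 form a ring of six atoms at the transition state.

From the structures alone the forecaster pictured a closed cycle of six electrons and expected all bond changes to run in one continuous stage with no intermediate. The forecaster reasoned that two carbon-hydrogen bonds are traded for one bond between the hydrogens plus some extra pi bonding, and it reasoned that the cumulated product is a high-energy arrangement. The step should therefore cost much energy, and the transition state was expected to lie late. For the barrier the forecaster thought of hydrogen extrusions as among the most sluggish pericyclic processes and guessed a value accordingly. The forecaster argued that the allylic H5 should be bound more weakly than the vinylic H4, so the bond from C5 to H5 should stretch first. Bonding between the two hydrogens was expected to develop only once both had come away from carbon, so the forecaster concluded that C5-H5 would change before H4-H5.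

Two conventions are needed for following the path: unless something else is named, an energy here is an electronic energy at B3LYP-D3(BJ)/def2-SVP in the gas phase, and a barrier is counted from the minimum at the reactant end of the path, and charges are IAO charges and bond orders are Wiberg bond orders in the IAO basis. The place to look near the reactant end is the gap between the two hydrogens and the two bonds that tie them to carbon: at 1% of the stretch of the path in which the bonds change the electronic energy at B3LYP-D3(BJ)/def2-SVP in the gas phase is 27.9 kcal/mol above the minimum at the reactant end of the path, with H4-H5 at 1.59 Å (bond order 0.03), C5-H5 at 1.16 Å (0.89), C4-H4 at 1.13 Å (0.88). The next thing to look at is the same three contacts at the top of the profile, where at 48% of that stretch the energy is 72.7 kcal/mol, with H4-H5 at 0.91 Å (bond order 0.61), C5-H5 at 1.72 Å (0.28), C4-H4 at 1.59 Å (0.31). This top is also the place of the saddle point, for the transition state comes at 48% of the stretch of the path in which the bonds change. Regarding its position, the blind forecast that the transition state would be late holds: judged by how far the bond changes have come, the transition state is late. The two breaking bonds can be set side by side there: at the transition state, C5-H5 and C4-H4 are about equally far along. Each of the three bonds to hydrogen has its own midpoint on the path: C5-H5 reaches half of its change at 35% of the stretch of the path in which the bonds change, C4-H4 reaches half of its change at 37% of that stretch, and H4-H5 reaches half of its change at 41% of that stretch. Turning to the sequence: the blind forecast that C5-H5 would change before H4-H5 along the path has the numbers leaning its way: they put C5-H5 ahead, though not by enough on every measure for a firm call. The forecast that the path would run in one stage holds: the path runs in one stage. The height of the climb comes out as a 72.7 kcal/mol barrier in electronic energy above the minimum at the reactant end of the path at B3LYP-D3(BJ)/def2-SVP in the gas phase. A single-point energy on the same geometries yields a 76.9 kcal/mol barrier in electronic energy above the minimum at the reactant end of the path at ωB97M-V/def2-TZVP//B3LYP-D3(BJ)/def2-SVP in the gas phase. As for the height, the blind forecast of 56.0 kcal/mol for the barrier in electronic energy above the minimum at the reactant end of the path at B3LYP-D3(BJ)/def2-SVP in the gas phase was 16.7 kcal/mol too low.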